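`C[C@@H:2]([OH:8])[C@@H:5](O)[O:6]N`

Which bonds have to be made and broken among C2, C5, O6 and O8 in `C[C@@H:2]([OH:8])[C@@H:5](O)[O:6]N>>C[C@H:2]([O:6]N)[CH:5](O)[OH:8]`? The steps classed with this one are steps that start from one molecule, taken from two public data sets and computed anew; they share one pattern of bonds with it: two carbon-oxygen bonds form and two carbon-oxygen bonds break. Of a structure only the changing bonds, and which of them have an atom in common, decide on membership; 9 non-hydrogen atoms is the largest member's size.

What is the reactant? It is a chain of three carbons with a methyl group at one end. C2 stands next to that methyl group and bears one hydrogen and the hydroxyl oxygen O8. C5, at the other end of the chain, bears one hydrogen, a second hydroxyl group and O6. As drawn, both C2 and C5 are stereocentres.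

How do the two reacting oxygens differ? O8 carries a hydrogen, and O6 carries an amino group through its bond to nitrogen. C2 and C5 are neighbours in the chain, and each holds one of these two oxygens.

Which bond changes at which carbon? At C5, C5-O6 breaks and C5-O8 forms. At C2, C2-O8 breaks and C2-O6 forms.

What do the reacting atoms form at the saddle point? There they make a ring of four atoms, in the order C2, O8, C5, O6.

What is new in the product? C5 now bears two hydroxyl groups and one hydrogen, and as drawn it is no longer a stereocentre. C2 now bears O6 with its amino group.

B3LYP-D3(BJ)/def2-SVP for energies, geometries and harmonic frequencies alike, an ideal gas at 298.15 K and 1 atm; in this class one molecule passes through the saddle point, and barriers count from the minimum at the reactant end of the path. To reach a free energy of activation the electronic barrier is corrected for zero-point energy, for thermal enthalpy and, through minus the temperature times its change, for entropy. A correction of -3.0 kcal/mol leads from this step's barrier of 76.2 kcal/mol in electronic energy to 73.2 kcal/mol in free energy. Taken alone the entropy term amounts to -0.1 kcal/mol; with one molecule, translation is kept and rotation nearly so, and what changes is vibration. Counted over 127 of the class's steps, the correction has a median of -3.5 kcal/mol; the middle four fifths reach from -4.9 kcal/mol to -2.6 kcal/mol; the step told here lies inside that range. For a further step of the class: its electronic barrier less 3.5 kcal/mol, margin 1.4 kcal/mol: enough in at least four of five counted steps. 76.2 kcal/mol less 3.5 kcal/mol leaves 72.7 kcal/mol; computed: 73.2 kcal/mol; the gap, 0.5 kcal/mol, lies inside the margin.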